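`O=[S:4]1(=O)[CH2:8][CH:6]=[CH:2][C@H:7]1Cl`

C8-S4 and C7-S4 are the two bonds that have to break in `O=[S:4]1(=O)[CH2:8][CH:6]=[CH:2][C@H:7]1Cl>>O=[S:4]=O.Cl/[CH:7]=[CH:2]\[CH:6]=[CH2:8]`, and no pair of atoms that stood apart becomes bonded. Look at the left-hand side. What do you see? A ring of five atoms: S4, C8, C6, C2 and C7. S4 carries two oxygens, so it is the sulfur of a cyclic sulfone. C8 is a methylene carbon. C7 bears a chlorine and a hydrogen, and it is a stereocentre as drawn. C6 and C2 are joined by the one carbon-carbon double bond of the ring.

Now cut the ring at both bonds to sulfur. What leaves? S4 with both of its oxygens, as sulfur dioxide, `O=[S:4]=O`. S4 goes from four neighbours to two. What stays behind? An open chain of four carbons, running C7, C2, C6, C8, with the chlorine still on C7: the diene `[CH2:8]=[CH:6]/[CH:2]=[CH:7]\Cl`. Each of C8 and C7 has lost a neighbour, and each makes that good within the chain. C8-C6 rises to a double bond, C2-C7 rises to a double bond, and C6-C2 drops to a single bond. So the one double bond in the middle of the carbon chain gives way to two, one at each end. And the hydrogens? C8 keeps its two and becomes the methylene end, while C7, C2 and C6 keep one each. C7 is no stereocentre in the product: it is a double-bond carbon, and the drawing places the chlorine and C6 on the same side of that bond. One molecule goes in and two come out. How high is the saddle point on the way from the ring to the two fragments?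

Each number in a solvent rests on single points at the gas-phase geometries, in electronic energy at B3LYP-D3(BJ)/def2-SVP, and is set against the gas phase; the barrier is counted from the minimum at the reactant end of the path; up to 0.5 kcal/mol counts as about the same. The calculation gives this loss of sulfur dioxide a barrier of 20.1 kcal/mol in the gas phase. In the conductor-like model acetonitrile raises the barrier by 2.0 kcal/mol and toluene raises it by 1.2 kcal/mol. In SMD acetonitrile raises the barrier by 2.2 kcal/mol and toluene raises it by 1.1 kcal/mol. Which of the two continuum models is used, the conductor-like one or SMD, moves the barrier by no more than 0.5 kcal/mol for either solvent. By charge is meant the IAO charge. The labelled atoms are the ring atoms S4, C8, C6, C2 and C7 as drawn, and at them C8-S4 and C7-S4 break, C8-C6 and C2-C7 rise to double bonds, and C6-C2 drops to a single bond. The labelled atoms bear 0.56 e less charge, whatever its sign, at the transition state than at the reactant end of the path. Of every 100 steps computed alike whose labelled atoms bear over 0.10 e less charge, signs aside, at the transition state, acetonitrile in the conductor-like model lowers the barrier in 31, leaves it about the same in 36 and raises it in 33: this step is one of the 33 with the higher barrier; in SMD acetonitrile raises this step's barrier. With the geometries unchanged, a better level, ωB97M-V/def2-TZVP, gives this step a gas-phase barrier of 35.0 kcal/mol.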